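`CO[c:1]1[cH:4][cH:9]o[cH:3]1.COC(=O)[CH:5]=[O:2]`

Look first at what sits around the reacting atoms in `CO[c:1]1[cH:4][cH:9]o[cH:3]1`, the furan that all six members share. C1 carries the methoxy group, and its ring neighbour C3 is one of the two atoms that take a new bond. The other is C9, and the ring oxygen joins C3 to C9. C4 lies between C1 and C9. The second partner is an aldehyde, with C5 doubly bonded to O2, and C5 also carries one hydrogen and the group that varies.

In the methoxycarbonyl member the whole change is drawn as `CO[c:1]1[cH:4][cH:9]o[cH:3]1.COC(=O)[CH:5]=[O:2]>>COC(=O)[C@@H:5]1[C@@H:9]2O[C@@H:3]([C:1](OC)=[CH:4]2)[O:2]1`. Two bonds form, C9-C5 and C3-O2, and none breaks. C5-O2 drops to a single bond, C9-C4 and C1-C3 drop to single bonds, and C4-C1 rises to a double bond. In each member the reacting atoms form a ring of six atoms at the transition state.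

Everything on the furan side stays the same from member to member. The difference lies in the group on C5, directly on a reacting atom and one bond from the new C9-C5 link. In all six, carbon is the atom that joins this group to C5. In the methoxycarbonyl member that carbon carries two oxygens, in the trifluoromethyl member three fluorines, and in the methoxymethyl member one oxygen. In the methyl, ethyl and cyclopropyl members the group holds only carbon and hydrogen, and the cyclopropyl group closes a three-membered ring.

How high is the barrier for each, and what else changes along with it? For the energies, the level is ωB97M-V/def2-TZVP//B3LYP-D3(BJ)/def2-SVP in the gas phase and the energies are given in electronic energy, unless something else is named; a barrier is counted from the separated molecules. The members are compared by their exo transition states, and the endo ones are left out.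

Take the two groups with the most heavily substituted carbon as a pair: the barrier in electronic energy above the separated molecules at ωB97M-V/def2-TZVP//B3LYP-D3(BJ)/def2-SVP in the gas phase for the methoxycarbonyl member, 17.1 kcal/mol, is higher than that for the trifluoromethyl member, 15.6 kcal/mol. Next comes the three-membered ring beside the methyl group: the barrier in electronic energy above the separated molecules at ωB97M-V/def2-TZVP//B3LYP-D3(BJ)/def2-SVP in the gas phase for the cyclopropyl member, 28.0 kcal/mol, is higher than that for the methyl member, 26.3 kcal/mol. The ethyl and methoxymethyl members make the third pair: the barrier in electronic energy above the separated molecules at ωB97M-V/def2-TZVP//B3LYP-D3(BJ)/def2-SVP in the gas phase for the ethyl member, 27.1 kcal/mol, is higher than that for the methoxymethyl member, 23.0 kcal/mol. The series as a whole covers a range of 12.4 kcal/mol between the lowest and the highest value of the barrier in electronic energy above the separated molecules at ωB97M-V/def2-TZVP//B3LYP-D3(BJ)/def2-SVP in the gas phase in the series.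

Now the two new bonds at the saddle point, and bond orders are Wiberg bond orders in the IAO basis, at B3LYP-D3(BJ)/def2-SVP. Where does the transition state stand on the way from reactants to product? The transition state is central in all six members.

Which of the two new bonds has come further in the trifluoromethyl member? At the transition state of the trifluoromethyl member, C9-C5 is further along than C3-O2. In numbers, C9-C5 stands at 62% of its change in bond order at the transition state of the trifluoromethyl member, and C3-O2 stands at 36% of its change in bond order. The methoxymethyl member gets the same question: C9-C5 is further along than C3-O2 at the transition state of the methoxymethyl member. Its optimised structure has a C9-C5 distance of 1.84 Å at the transition state of the methoxymethyl member. How evenly do the bonds change in the first pair? The calculation gives a synchronicity of 0.83 at the transition state of the methoxycarbonyl member and a synchronicity of 0.73 at the transition state of the trifluoromethyl member.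

Then the energy of the whole change, from the two starting molecules to the bridged product. Set side by side, in rising order of the reaction energy in electronic energy between the separate, relaxed molecules of the two sides at ωB97M-V/def2-TZVP//B3LYP-D3(BJ)/def2-SVP in the gas phase: the trifluoromethyl member, -12.0 kcal/mol; the methoxycarbonyl member, -9.2 kcal/mol; the methoxymethyl member, -7.1 kcal/mol; the methyl member, -3.6 kcal/mol, and the ethyl member, -3.3 kcal/mol, about the same; the cyclopropyl member, -0.8 kcal/mol.

Does the reaction energy go along with the barrier here?

Among the six members, in every pair that differs in both, the lower barrier in electronic energy above the separated molecules at ωB97M-V/def2-TZVP//B3LYP-D3(BJ)/def2-SVP in the gas phase goes with the lower reaction energy between the separate, relaxed molecules of the two sides.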